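`C/[CH:3]=[CH:6]/[CH:9]=[CH:1]/CO.C[C:5]#[C:2]C#N>>C[C@H:3]1[CH:6]=[CH:9][C@@H:1](CO)[C:5](C)=[C:2]1C#N`

`CO/[CH:1]=[CH:9]/[CH:6]=[CH:3]/C.C[C:5]#[C:2]C#N>>CO[C@@H:1]1[CH:9]=[CH:6][C@H:3](C)[C:2](C#N)=[C:5]1C`

The two reactions shown share their class: either one, taken from left to right as drawn, is a Diels-Alder reaction with an alkyne as the dienophile.

Both the hydroxymethyl member and the methoxy member start from the same alkyne, which carries a methyl group on C5 and a cyano group on C2. Its partner on the left-hand side is a carbon chain running C3, C6, C9, C1, with double bonds at C3-C6 and C9-C1 and a methyl group on C3. The right-hand side of each reaction is one molecule, a six-membered carbon ring made up of C3, C6, C9, C1, C5 and C2. Two bonds form, C3-C2 and C1-C5, and these close the ring. No two atoms that are bonded on the left-hand side come apart. C3-C6 drops to a single bond, and so does C9-C1. C6-C9 rises to a double bond. C2-C5 drops from a triple bond to a double bond. The one group that is changed sits on C1. The hydroxymethyl member has a hydroxymethyl group there, joined through its carbon, and the methoxy member has a methoxy group there, joined through its oxygen. On both sides of each reaction the group stands directly on C1, an atom whose bonds change.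

Which member has the lower, that is the more negative, reaction energy is said only for differences above 1.0 kcal/mol; the reaction energies compared are electronic ones, from the single level B3LYP-D3(BJ)/def2-SVP; structures are not part of the comparison: reactants and products are the gas-phase ones in both media; a reaction energy is, for both members, the difference between the separate, relaxed molecules of the two sides, left-hand side subtracted from right-hand side.

The hydroxymethyl member has a reaction energy of -60.7 kcal/mol in the gas phase, the methoxy member one of -55.0 kcal/mol; the two differ by 5.7 kcal/mol, with the hydroxymethyl member the lower.

In a conductor-like polarizable continuum model of acetonitrile the reaction energy of the hydroxymethyl member is -59.4 kcal/mol and that of the methoxy member -53.0 kcal/mol; the hydroxymethyl member's reaction energy is the lower of the two, by 6.4 kcal/mol.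

The difference, the methoxy member's reaction energy less the hydroxymethyl member's, is what a formal exchange would cost or give: the methoxy member's reaction forwards together with the hydroxymethyl member's backwards.

On going from the gas phase to the conductor-like model of acetonitrile the reaction energy of the hydroxymethyl member shifts by +1.3 kcal/mol, the one of the methoxy member by +2.0 kcal/mol; the difference between the two changes by 0.7 kcal/mol, from +5.7 kcal/mol to +6.4 kcal/mol.

For 112 counted pairs from 157 reactions of the class, a reaction energy shifts by 1.0 kcal/mol in the median, a difference by 0.4 kcal/mol (sizes only); eight in ten differences change by 0.9 kcal/mol at most; ranking is possible in the gas phase for 92 pairs: in the conductor-like model of acetonitrile the ranking comes out the same in 84, opposite in none, too close to call in 8; the pairs counted for the class include this pair.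

Given a further pair from this class, no correction is applied: the difference in the gas phase is taken over in the conductor-like model of acetonitrile, and eight times out of ten that misses by 0.9 kcal/mol or less; the lower member stays the lower in 84 of 92 pairs that can be ranked; one reaction energy alone shifts by 1.0 kcal/mol in the median, at least double the 0.4 kcal/mol of a difference; what is measured is the change of medium, not the error of the continuum model.

In this pair the difference changes by 0.7 kcal/mol, within the rule's 0.9 kcal/mol; the ranking is the same both times: the hydroxymethyl member lies lower in the gas phase and in the conductor-like model of acetonitrile.

How often such an estimate holds was counted on some computed cases of the class; for further cases it may hold less often.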